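Bonds to make and break, labels as in `Brc1ccc([C:6](=[O:9])[N-:5][N+:1]#[C:8]c2ccccc2)cc1>>Brc1ccc(-[c:6]2[o:9][c:8](-c3ccccc3)[n:1][n:5]2)cc1`: C8-O9 is the one new bond, and none breaks outright.

As drawn, from left to right, this step is a ring closure of an N-acyl nitrile imine to a 1,3,4-oxadiazole.

The reactant `[O:9]=[C:6]([N-:5][N+:1]#[C:8]c1ccccc1)c1ccc(Br)cc1` is an open chain, and the five atoms that matter run O9, C6, N5, N1, C8 in that order. O9 is a carbonyl oxygen, double-bonded to C6 and bonded to nothing else. C6 carries a phenyl ring with bromine in the para position, and its remaining bond goes to N5. N5 has a formal negative charge and two neighbours, C6 and N1. N1 has a formal positive charge and a triple bond to C8. C8 is the other end of the chain and carries a plain phenyl ring.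

The two chain ends, O9 and C8, are the atoms that have to meet. C8-O9 forms, and the chain closes on itself. C6-O9 drops to a single bond. N5-C6 rises to a double bond. C8-N1 drops from a triple bond to a double bond. The bond between the two nitrogens is single on both sides as drawn. No atom enters or leaves, and no hydrogen shifts: both sides have the same formula.

The product `Brc1ccc(-[c:6]2[n:5][n:1][c:8](-c3ccccc3)[o:9]2)cc1` has no formal charges and holds a new five-membered ring of one oxygen, two carbons and two nitrogens. O9 now bears both C6 and C8, and each of those two ring carbons keeps its aryl ring.

On geometries from B3LYP-D3(BJ)/def2-SVP throughout: electronic energies in the gas phase, with barriers from the reactant at its lowest located minimum.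

-0.1 kcal/mol: by so much this step's barrier moves from B3LYP-D3(BJ)/def2-SVP, 6.6 kcal/mol, to B3LYP-D3(BJ)/def2-TZVP, 6.5 kcal/mol.

Eight of ten of the 97 steps of its class computed alike show a move between -0.9 kcal/mol and -0.1 kcal/mol, with a median of -0.2 kcal/mol: this step lies at the upper edge of that span.

A small median move, -0.2 kcal/mol: what counts on a next step of this class computed alike is the allowance, 0.7 kcal/mol around the barrier at B3LYP-D3(BJ)/def2-SVP with the median added: it held in eight of ten or more of these steps.

For this step the sum is 6.4 kcal/mol and the barrier at B3LYP-D3(BJ)/def2-TZVP 6.5 kcal/mol: 0.1 kcal/mol apart, within the allowance; with nothing added the two barriers lie 0.1 kcal/mol apart; this step is one of the 97 steps counted.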